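`CC(C)[C:9](C)=[C:1]=O.FC(F)(F)[CH:2]=[O:4]`

What does a trifluoromethyl group in place of the methyl group on C2 do to the barrier and the transition state when an aldehyde adds to the ketene `C[C:9](=[C:1]=O)C(C)C`?

In the ketene, C9 carries a methyl group and an isopropyl group and is double-bonded to C1, the central carbon, which also holds the ketene oxygen. In the aldehyde, C2 carries a hydrogen and the varied group and is double-bonded to O4. The trifluoromethyl member starts from `[O:4]=[CH:2]C(F)(F)F`, the methyl member from `C[CH:2]=[O:4]`. The varied group sits directly on an atom that gains a bond. Two bonds form, C9-C2 and C1-O4, while C9-C1 and C2-O4 each drop to a single bond. The products `CC(C)[C@]1(C)C(=O)O[C@H]1C(F)(F)F` and `CC(C)[C@@]1(C)C(=O)O[C@@H]1C` each hold a four-membered ring.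

From these structures the forecaster reasoned that O4 would attack C1 and that C9-C2 would close afterwards. The forecaster expected a trifluoromethyl group to make O4 a poor donor and to destabilize positive charge at C2. A methyl group on C2 should stabilize that charge. The forecaster concluded that the methyl member would have the lower barrier, and it guessed a size for the gap.

Barriers are counted from the separated molecules; unless something else is named they are given in electronic energy, in the gas phase, at ωB97M-V/def2-TZVP//B3LYP-D3(BJ)/def2-SVP. On the ranking of the two members, the blind forecast that the methyl member would have the lower barrier does not hold: the barrier in electronic energy above the separated molecules at ωB97M-V/def2-TZVP//B3LYP-D3(BJ)/def2-SVP in the gas phase for the methyl member, 26.5 kcal/mol, is higher than that for the trifluoromethyl member, 18.5 kcal/mol. The blind forecast of 4.0 kcal/mol for the gap by which the methyl member would lie below the other, both barriers taken in electronic energy above the separated molecules at ωB97M-V/def2-TZVP//B3LYP-D3(BJ)/def2-SVP in the gas phase, came out 12.0 kcal/mol too large. In the calculation, the barrier in electronic energy above the separated molecules at ωB97M-V/def2-TZVP//B3LYP-D3(BJ)/def2-SVP in the gas phase of the trifluoromethyl member lies 8.0 kcal/mol below that of the methyl member.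

Now the transition states. The bond orders are of Wiberg's kind, in the IAO basis and the charges are IAO charges, at B3LYP-D3(BJ)/def2-SVP. The varied group stands on C2. The bond to look at next is C9-C2, which closes on that atom. C9-C2 at the transition state of the methyl member, 2.48 Å, is longer than that bond at the transition state of the trifluoromethyl member, 1.94 Å. The other new bond joins C1 to O4. C1-O4 at the transition state of the trifluoromethyl member, 2.22 Å, is longer than that bond at the transition state of the methyl member, 1.70 Å. Within each member, at the transition state of the methyl member, C9-C2 is less advanced than C1-O4, while at the transition state of the trifluoromethyl member, C1-O4 is less advanced than C9-C2. The blind forecast that C1-O4 would form before C9-C2 thus holds for the methyl member but not for the trifluoromethyl member. As to the place on the path, the transition state is early in both members.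

The four reacting atoms also carry charges. On the aldehyde side, the charge on C2 at the transition state of the methyl member, 0.22 e, is more positive than that at the transition state of the trifluoromethyl member, 0.15 e, and the charge on O4 at the transition state of the trifluoromethyl member, -0.56 e, is more negative than that at the transition state of the methyl member, -0.35 e. On the ketene side, the charge on C1 at the transition state of the trifluoromethyl member, 0.52 e, is more positive than that at the transition state of the methyl member, 0.42 e, and the charge on C9 at the transition state of the trifluoromethyl member, -0.09 e, is more positive than that at the transition state of the methyl member, -0.14 e.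

The step ends at the ring of the product, and the reaction energy in electronic energy between the separate, relaxed molecules of the two sides at ωB97M-V/def2-TZVP//B3LYP-D3(BJ)/def2-SVP in the gas phase for the trifluoromethyl member, -42.2 kcal/mol, is lower than that for the methyl member, -35.8 kcal/mol. For comparison, the barrier in electronic energy above the separated molecules at B3LYP-D3(BJ)/def2-SVP in the gas phase for the methyl member, 21.5 kcal/mol, is higher than that for the trifluoromethyl member, 16.3 kcal/mol.

Does the C1-O4 distance at the transition state go along with the barrier here?

In this pair the lower barrier in electronic energy above the separated molecules at ωB97M-V/def2-TZVP//B3LYP-D3(BJ)/def2-SVP in the gas phase goes with the longer C1-O4 distance at the transition state.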